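`C=[C:6](O)[O:2][CH2:1][NH:8]C(N)=O`

In the reactant, one methylene carbon, C1, carries an oxygen, O2, on one side and a urea nitrogen, N8, on the other. O2 is also joined to C6, a carbon of a carbon-carbon double bond whose other end is a terminal methylene group, and C6 bears a hydroxyl group as well. The step as drawn is `C=[C:6](O)[O:2][CH2:1][NH:8]C(N)=O>>[O:2]=[CH2:1].C=[C:6](O)[NH:8]C(N)=O`.

The steps classed with this one are steps that start from one molecule, taken from two public data sets and computed anew; they share one pattern of bonds with it: a carbon-nitrogen bond forms, a carbon-nitrogen bond breaks, a carbon-oxygen bond breaks and a carbon-oxygen single bond becomes a double bond. In the steps of one class the same bonds change and the same ones share an atom; the members have at most 10 non-hydrogen atoms.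

The starting material `C=[C:6](O)[O:2][CH2:1][NH:8]C(N)=O` is one open chain. N8 carries one hydrogen and the carbonyl carbon of the urea group, and that carbonyl carbon bears an amino group at its other side. C1 carries two hydrogens. Four bonds change between these atoms. N8-C6 forms, a new bond between the urea nitrogen and the double-bonded carbon. C6-O2 breaks, and C1-N8 breaks. C1-O2 rises to a double bond. At the saddle point, C6, O2, C1 and N8 form a ring of four atoms. The one chain ends up as two molecules. One is formaldehyde, `[CH2:1]=[O:2]`, in which C1 bears its two hydrogens and a double bond to O2. The other is `C=[C:6](O)[NH:8]C(N)=O`, in which C6 now bears N8 where it bore O2.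

Counted from the minimum at the reactant end of the path: electronic energies, gas phase, geometries from B3LYP-D3(BJ)/def2-SVP throughout. Between B3LYP-D3(BJ)/def2-SVP and ωB97M-V/def2-TZVP this step's barrier moves by +1.9 kcal/mol: from 62.1 kcal/mol to 64.0 kcal/mol. Over 128 steps of the class, computed alike, that change has a median of +1.0 kcal/mol; its middle eight tenths run from -1.4 kcal/mol to +4.9 kcal/mol: this step lies inside that span. Here the allowance outweighs the class's median move, +1.0 kcal/mol; take the barrier at B3LYP-D3(BJ)/def2-SVP of a next step computed alike and add the median of its class; the barrier at ωB97M-V/def2-TZVP should lie within 3.9 kcal/mol of that: eight of ten or more of the counted steps lay inside. If nothing is added, this step's barrier at B3LYP-D3(BJ)/def2-SVP is 1.9 kcal/mol off the one at ωB97M-V/def2-TZVP; once the median is added the distance is 0.9 kcal/mol (the sum: 63.1 kcal/mol): within the allowance. This step is one of the 128 steps counted.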